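`[CH:8]#[N+:6][NH-:5].FC(F)(F)C[C:3]#[CH:2]`

Two bonds have to be made here, C8-C2 and N5-C3, and the drawing shows none that has to break outright. As a synthetic chemist I want the structures in front of me, so here is the step with its labels: `[CH:8]#[N+:6][NH-:5].FC(F)(F)C[C:3]#[CH:2]>>FC(F)(F)C[c:3]1[nH:5][n:6][cH:8][cH:2]1`. On the left stands a three-atom chain: C8 carries one hydrogen and is tied to N6 by a triple bond, N6 bears the plus charge, and N5 next to it bears the minus charge and one hydrogen. Beside it stands the alkyne, with C2 as the end carbon, carrying a hydrogen, and C3 as the inner carbon. C3 carries a methylene group, and that methylene leads on to the trifluoromethyl group.

Join C8 to C2 and N5 to C3, and a ring of five atoms closes, running C3, N5, N6, C8, C2 and back to C3. The two nitrogens end up next to each other in that ring, N5 still holding its hydrogen, and the side chain stays on C3, right beside N5. The drawn triple bonds C8-N6 and C2-C3 both remain as bonds of the ring. As drawn, from left to right, this step is a 1,3-dipolar cycloaddition of a nitrile imine to an alkyne.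

To follow this along the path, two conventions have to be on the table. Here the level is B3LYP-D3(BJ)/def2-SVP in the gas phase, energies are told in electronic energy and a barrier is measured from the complex of the two partners, save where something else is named. The bond orders are of Wiberg's kind, in the IAO basis. What I want to know from the calculation is where the hard part of this step lies and what it costs. The path runs in one stage.

Where on the path does the transition state lie? The transition state comes at 21% of the stretch of the path in which the bonds change. How far have the two forming bonds come at that point? Early or late is judged here by the bond orders: on average the two forming bonds have come 16% of their way at the transition state (early under 40%, late over 60%), which makes it early; the place on the way, in per cent of the stretch, is a second measure. How high is the barrier to get there? The calculation finds a barrier of 10.7 kcal/mol at B3LYP-D3(BJ)/def2-SVP in the gas phase, in electronic energy, above the complex of the two partners. Beside it stands a barrier of 12.1 kcal/mol at ωB97M-V/def2-TZVP//B3LYP-D3(BJ)/def2-SVP in the gas phase, in electronic energy, above the complex of the two partners.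

Now turn to the atom pairs C8 and C2, and N5 and C3. Once 48% of the stretch of the path in which the bonds change lies behind, the electronic energy at B3LYP-D3(BJ)/def2-SVP in the gas phase has come to 5.5 kcal/mol below the complex of the two partners; C8-C2 measures 1.96 Å (bond order 0.69), N5-C3 measures 2.13 Å (0.55). Stay with C8-C2 and N5-C3 for the next point. Once 97% of that stretch lies behind, the energy has come to -94.5 kcal/mol; C8-C2 measures 1.46 Å (bond order 1.26), N5-C3 measures 1.48 Å (1.15). The point at 97% of that stretch is not the path's end: its energy stands 11.3 kcal/mol above the minimum at the product end of the path. For the whole step the calculation gives a reaction energy of -105.8 kcal/mol at B3LYP-D3(BJ)/def2-SVP in the gas phase, in electronic energy, between the minima at the two ends of the path.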